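The azide `Clc1ccccc1[N:9]=[N+:1]=[N-:7]` is bonded through N9 to a benzene ring, and that ring has a chlorine on the carbon next to the point of attachment. The alkyne `COC[C:4]#[CH:3]` has one hydrogen on C3, while C4 bears a methylene group that carries a methoxy group. The whole step is drawn as `Clc1ccccc1[N:9]=[N+:1]=[N-:7].COC[C:4]#[CH:3]>>COC[c:4]1[n:7][n:1][n:9](-c2ccccc2Cl)[cH:3]1`. The step drawn here, read from left to right, is a 1,3-dipolar cycloaddition of an azide to an alkyne. Two bonds form, N9-C3 and N7-C4. The product has a five-membered ring of three nitrogens and two carbons. In that ring C3, still with its hydrogen, stands between N9 and C4, and C4 carries the methoxymethyl side chain.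

The saddle point of this step and the minima on both sides were optimised at B3LYP-D3(BJ)/def2-SVP in gas phase. Every other level discussed here is a single point on those geometries. Three questions are open. How high is the barrier at the level of the geometry? What is the energy of the whole step? How far do these numbers differ at the other levels? The discussion takes the levels one at a time, another basis set in the second case and another functional with another basis set in the third, and it stays with this one saddle point.

In what follows, unless something else is named, an energy here is an electronic energy at B3LYP-D3(BJ)/def2-SVP in the gas phase and a barrier is counted from the separated molecules. For the saddle point as optimised, the calculation finds a barrier of 11.7 kcal/mol at B3LYP-D3(BJ)/def2-SVP in the gas phase, in electronic energy, above the separated molecules. The whole step comes out with a reaction energy of -73.4 kcal/mol at B3LYP-D3(BJ)/def2-SVP in the gas phase, in electronic energy, between the separate, relaxed molecules of the two sides. These two numbers serve as the reference for the rest.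

The second level is B3LYP-D3(BJ)/6-31G(d), which brings another basis set. Its single points yield a barrier of 9.8 kcal/mol at B3LYP-D3(BJ)/6-31G(d)//B3LYP-D3(BJ)/def2-SVP in the gas phase, in electronic energy, above the separated molecules. For the whole step, the same single points yield a reaction energy of -75.4 kcal/mol at B3LYP-D3(BJ)/6-31G(d)//B3LYP-D3(BJ)/def2-SVP in the gas phase, in electronic energy, between the separate, relaxed molecules of the two sides. With B3LYP-D3(BJ)/def2-SVP as the reference, B3LYP-D3(BJ)/6-31G(d)//B3LYP-D3(BJ)/def2-SVP gives a barrier, counted from the separated molecules, that is 1.9 kcal/mol lower, in electronic energy in the gas phase.

The third level is M06-2X/6-311+G(d,p), which brings another functional and another basis set. On the same geometries, the computed result for the saddle point is a barrier of 17.0 kcal/mol at M06-2X/6-311+G(d,p)//B3LYP-D3(BJ)/def2-SVP in the gas phase, in electronic energy, above the separated molecules. The whole step has a reaction energy of -73.5 kcal/mol at M06-2X/6-311+G(d,p)//B3LYP-D3(BJ)/def2-SVP in the gas phase, in electronic energy, between the separate, relaxed molecules of the two sides. With B3LYP-D3(BJ)/def2-SVP as the reference, M06-2X/6-311+G(d,p)//B3LYP-D3(BJ)/def2-SVP gives a barrier, counted from the separated molecules, that is 5.3 kcal/mol higher, in electronic energy in the gas phase.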